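`NC1=C[CH:7]=[N:5]C1O>>NC1=C[C-:7]=[NH+:5]C1O`

Which atom of the ring's carbon-nitrogen double bond becomes more negative as the hydrogen on its carbon end crosses over?

As drawn, the molecule is a five-membered ring of four carbons and one nitrogen. One ring carbon carries an amino group and is doubly bonded to the neighbouring ring carbon; another carries a hydroxyl group; the carbon-nitrogen double bond completes the ring. On the product side the carbon of that double bond is drawn with a negative formal charge and the nitrogen with a positive one. One bond forms, N5-H7, and one bond breaks, C7-H7.

The IAO charges on the named atoms, at B3LYP-D3(BJ)/def2-SVP, in e, each at the reactant end of the path, at the transition state and at the product end: C7 0.03, -0.16, -0.21; H7 0.14, 0.29, 0.27; N5 -0.37, -0.37, -0.27.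

C7 is the ring carbon of the imine group, joined on its other side to the carbon-carbon double bond that ends at the amino-bearing carbon. In the calculation, among the named atoms C7 has become more negative by 0.19 e on the way to the transition state, more than any other.

H7 is the only hydrogen on that imine carbon, and in the product drawing it sits on the ring nitrogen beside the hydroxyl-bearing carbon. By the computed charges, on the way to the transition state H7 has become more positive by 0.15 e: the largest such shift among the named atoms.

C7, H7 and N5 make up the three-membered ring of reacting atoms at the transition state. Along the path, of the whole shift in charge on the named atoms the larger part lies before the transition state.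

In the same order, the Wiberg orders (IAO basis, at B3LYP-D3(BJ)/def2-SVP) of the bonds that change: N5-H7 0.01, 0.43, 0.89; C7-H7 0.94, 0.45, 0.01; C7-N5 1.77, 1.57, 1.46.

Over the bonds that form or break (N5-H7 and C7-H7), and not over those that only change their order, the synchronicity at the transition state comes to 0.95; at 1 all of them would have gone through the same share of their change in bond order.

N5-H7 is the new bond from the ring nitrogen to the hydrogen, and C7 sits next to this bond, joined to N5 in the drawing. In the vibration that carries the hydrogen across, N5-H7 makes up 59% of the stretching of the two forming and breaking bonds in the transition state's imaginary mode (1749i cm-1): the largest share.

For the passage of H7 from the imine carbon to the ring nitrogen the calculation finds a barrier in electronic energy above the minimum at the reactant end of the path at ωB97M-V/def2-TZVP//B3LYP-D3(BJ)/def2-SVP in the gas phase that comes to 74.9 kcal/mol.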